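Two partners are on the page: `[BH3-][NH3+]`, where a boron and a nitrogen are joined and each carries three hydrogens, and the ketone `CC(=O)C(C)C`. In the ketone the carbonyl carbon has a methyl group on one side and an isopropyl group on the other. The isopropyl group puts a branch right next to that carbon, and the methyl group puts none. As drawn, the boron bears a formal minus charge, the nitrogen a formal plus charge, and the ketone no formal charge. With labels on the atoms that take part, the whole step is written `[BH3-:3][NH3+:5].CC(C)[C:8](C)=[O:6]>>[BH2:3][NH2:5].CC(C)[C@@H:8](C)[OH:6]`.

Which bonds have to change to get from the left side to the right side? H3 starts on boron B3 and ends on carbon C8, so B3-H3 breaks and H3-C8 forms. H5 starts on nitrogen N5 and ends on oxygen O6, so H5-N5 breaks and H5-O6 forms. C8-O6 drops to a single bond, and O6 is now the hydroxyl oxygen of a secondary alcohol. C8 ends up with four different groups on it: hydrogen, hydroxyl, methyl and isopropyl. On the other partner, B3 and N5 each keep two hydrogens and stay joined, and the drawn product has no formal charges on them. B3-N5 is drawn as a single bond on both sides. For a synthetic chemist this is a ketone reduction with no metal and no added acid or base anywhere in the drawing. The boron-nitrogen partner hands over one hydrogen from each end, and the ketone takes both across its carbon-oxygen double bond. Two bonds form and two break, all in the same step, and one saddle point joins its two ends.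

No structure was relaxed in a solvent: each number there rests on single points at the gas-phase geometries and is set against the gas phase; energies are electronic, at B3LYP-D3(BJ)/def2-SVP, the barrier counted from the complex of the two partners; 0.5 kcal/mol or less counts as about the same. The calculation gives this step a barrier of 13.5 kcal/mol in the gas phase. In acetonitrile the conductor-like model raises the barrier by 3.7 kcal/mol and SMD raises it by 5.1 kcal/mol. In toluene the conductor-like model raises the barrier by 2.0 kcal/mol and SMD raises it by 2.5 kcal/mol. Of the two solvents in the conductor-like model, acetonitrile gives the higher barrier, by 1.7 kcal/mol. Charges are IAO charges. The named atoms, as drawn, are boron B3, nitrogen N5, the two transferred hydrogens H3 and H5, carbonyl carbon C8 and oxygen O6; at them B3-H3 breaks, H5-N5 breaks, H3-C8 forms, H5-O6 forms and C8-O6 drops to a single bond. Signs aside, the named atoms bear 0.11 e less charge at the transition state than at the reactant end of the path. In every 100 steps computed alike whose named atoms bear over 0.10 e less charge, signs aside, at the transition state, acetonitrile in the conductor-like model lowers the barrier in 31, raises it in 33 and leaves it about the same in 36: this step belongs to the 33 with the higher barrier; in SMD acetonitrile raises this step's barrier.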